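`C/[C:4](C(=O)C(F)(F)F)=[S+:3]\[O-:5].C[C:8]#[C:2]Br`

Both reactions use the same alkyne, `C[C:8]#[C:2]Br`, with a methyl group on C8 and a bromine on C2. Both also use the same reacting unit on the other partner: C4 doubly bonded to S3, S3 bonded to O5, a methyl group on C4, a formal positive charge on S3 and a formal negative charge on O5. The trifluoroacetyl reaction is drawn as `C/[C:4](C(=O)C(F)(F)F)=[S+:3]\[O-:5].C[C:8]#[C:2]Br>>C[C@:4]1(C(=O)C(F)(F)F)[S:3][O:5][C:8](C)=[C:2]1Br`. Two bonds form, C4-C2 and O5-C8, while C4-S3 drops to a single bond and C2-C8 drops from a triple to a double bond. The product holds a five-membered ring of C4, S3, O5, C8 and C2.

One thing differs: the group on C4. In the reaction drawn above it is the trifluoroacetyl group; in the other reaction it is the pentafluorophenyl group, as in `C/[C:4](=[S+:3]\[O-:5])c1c(F)c(F)c(F)c(F)c1F`. The varied group is attached directly to C4, one of the atoms that forms a new bond. What happens to the barrier when one group replaces the other? And what happens at C4 itself, and at the other end of the new ring?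

The barrier comes first. Unless the sentence names something else, read every energy as electronic energy at ωB97M-V/def2-TZVP on geometries from B3LYP-D3(BJ)/def2-SVP in the gas phase and every barrier as measured from the separated molecules. Going from the pentafluorophenyl member to the trifluoroacetyl member raises the barrier in electronic energy above the separated molecules at ωB97M-V/def2-TZVP//B3LYP-D3(BJ)/def2-SVP in the gas phase by 1.3 kcal/mol, from 21.8 kcal/mol to 23.1 kcal/mol.

What do the two transition states look like? In each, the reacting atoms form a ring of five atoms, and in the trifluoroacetyl member the carbonyl group on C4 is s-trans. Charges and the progress of bonds need a convention: bond orders are Wiberg bond orders in the IAO basis and charges are IAO charges, at B3LYP-D3(BJ)/def2-SVP. As for the position on the path, the transition state is early in both members.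

The varied group stands on C4. The bond to ask about next is C4-C2, the new bond at that atom, and then O5-C8, the new bond at the other end. How long is each in the two members, and what charge sits on the alkyne carbons C2 and C8? The two members are about the same in the C4-C2 distance, the O5-C8 distance, the charge on C2 and the charge on C8, all at the transition state.

What of C4 itself, the atom that bears the change? The charge on C4 at the transition state of the trifluoroacetyl member, -0.17 e, is more negative than that at the transition state of the pentafluorophenyl member, -0.11 e. And the oxygen at the other end of the forming ring? The calculation has -0.67 e on O5 at the transition state of the trifluoroacetyl member, beside -0.69 e on O5 at the transition state of the pentafluorophenyl member.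

Where does the step end? Each member arrives at its five-membered ring. The reaction energy in electronic energy between the separate, relaxed molecules of the two sides at ωB97M-V/def2-TZVP//B3LYP-D3(BJ)/def2-SVP in the gas phase for the pentafluorophenyl member, -53.6 kcal/mol, is higher than that for the trifluoroacetyl member, -56.5 kcal/mol.

What does the barrier come to on the geometry's own level? The barrier in electronic energy above the separated molecules at B3LYP-D3(BJ)/def2-SVP in the gas phase for the pentafluorophenyl member, 11.8 kcal/mol, is lower than that for the trifluoroacetyl member, 13.6 kcal/mol.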